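`O=c1o[cH:9][cH:8][cH:1][c:7]1Cl.CS[C:3]#[CH:6]>>CS[C:3]1=[CH:6][C@@H:9]2OC(=O)[C@@:7]1(Cl)[CH:1]=[CH:8]2`

`C[c:7]1c(=O)o[cH:9][cH:8][cH:1]1.CS[C:3]#[CH:6]>>CS[C:3]1=[CH:6][C@@H:9]2OC(=O)[C@@:7]1(C)[CH:1]=[CH:8]2`

Read from left to right, both reactions drawn here are of one class: each is a Diels-Alder reaction of a 2-pyrone with an alkyne.

The alkyne is the same in the chloro member and the methyl member: a triple bond joins C3 and C6, C3 carries a methylthio group, and C6 carries hydrogen. The second molecule in each is a pyrone. Around its ring run C7, C1, C8, C9, the ring oxygen and the carbonyl carbon, which closes the ring back to C7. Two bonds form in both reactions, C7-C3 and C9-C6, and the drawn structures mark no bond as broken. C3-C6 drops to a double bond, C1-C8 rises to a double bond, and C7-C1 and C8-C9 each drop to a single bond. The one group that is changed stands on C7: a chlorine atom in the chloro member and a methyl group in the methyl member. C7 gains a bond in the reaction, so the changed group sits directly on a reacting atom. Each product is a bicyclic lactone with C7 and C9 as bridgeheads. Three two-atom bridges link them: the carbonyl carbon with the ring oxygen, C1 with C8, and C3 with C6.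

The zero of both barriers is the separated molecules; all barriers here come from one level, B3LYP-D3(BJ)/def2-SVP, in the gas phase; which barrier is the lower is said only for gaps over 1.0 kcal/mol; each structure is optimised at B3LYP-D3(BJ)/def2-SVP, and the harmonic frequencies are computed on it at the same level; zero-point-corrected means that the zero-point energy of the harmonic vibrations is added to the electronic energy. The barriers in electronic energy are 13.3 kcal/mol for the chloro member and 15.2 kcal/mol for the methyl member: the chloro member has the lower one, by 1.9 kcal/mol. For the chloro member the barrier in the zero-point-corrected energy is 14.1 kcal/mol, for the methyl member it is 16.1 kcal/mol; the chloro member's is the lower by 2.0 kcal/mol. From electronic energy to the zero-point-corrected energy the chloro member's barrier moves by +0.8 kcal/mol and the methyl member's by +0.9 kcal/mol; the gap between the two, counted as the methyl member's barrier less the chloro member's, changes from +1.9 kcal/mol to +2.0 kcal/mol, by 0.1 kcal/mol. Across 533 counted pairs of 315 reactions in this class, the same change of the kind of energy moves a barrier by 0.7 kcal/mol in the median and a pair's gap by 0.2 kcal/mol, sizes without sign; eight of ten gaps move by 0.3 kcal/mol or less; of the 344 pairs whose gap is called in electronic energy, the order is kept in the zero-point-corrected energy by 336, turned round by none and too close to call for 8; the count holds this pair too. Turning to a further pair of the class, what the gap is in electronic energy serves as the estimate in the zero-point-corrected energy, and 0.3 kcal/mol is what eight of ten keep within; a barrier by itself moves by 0.7 kcal/mol in the median, at least twice as far as a gap (0.2 kcal/mol); how true the harmonic treatment is lies outside these numbers. This pair's own move of the gap, 0.1 kcal/mol, lies within the 0.3 kcal/mol of eight in ten; the chloro member has the lower barrier in electronic energy and in the zero-point-corrected energy alike: the order holds.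

How often such an estimate holds was counted on some computed cases of the class; for further cases it may hold less often.

Outside that comparison, on the same geometries, the more reliable ωB97M-V/def2-TZVP gives electronic barriers of 21.0 kcal/mol for the chloro member and 23.1 kcal/mol for the methyl member.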